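`O=S(=O)(C[C:3](c1cc2ccccc2o1)=[O:4])c1ccccc1.[IrH+:6]<-1<-2<-3<-4<-5([N:7](CC[NH2:1]1)S(c1ccc(C)cc1)(=O)=O)<-[c-]1([c]5([c]2([c]4([c]13C)C)C)C)C`

I start from what holds still. C3 keeps its benzofuran ring and its phenylsulfonyl methylene. N7 keeps its tosyl group. The ethylene bridge still joins N7 and N1. Ir6 keeps N7, N1 and its ring ligand.

Here is the step, the ketone meeting the iridium hydride:

`O=S(=O)(C[C:3](c1cc2ccccc2o1)=[O:4])c1ccccc1.[IrH+:6]<-1<-2<-3<-4<-5([N:7](CC[NH2:1]1)S(c1ccc(C)cc1)(=O)=O)<-[c-]1([c]5([c]2([c]4([c]13C)C)C)C)C>>O=S(=O)(C[C@@H:3](c1cc2ccccc2o1)[OH:4])c1ccccc1.[Ir+:6]<-1<-2<-3<-45([N:7](S(=O)(c6ccc(C)cc6)=O)CC[NH:1]5)<-[c]5([c]1(C)[c-]2([c]3([c]54C)C)C)C`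

I read the metal first. In the starting complex Ir6 holds pentamethylcyclopentadienyl and a tosylated ethylenediamine. H6 sits on Ir6, and H1 sits on N1. The whole is neutral, as the charges drawn on the metal and on its ring cancel. At the start and at the end the two molecules lie together as one complex. What happens here is the reduction of a carbonyl group by an iridium hydride and the amine bound beside it. By the drawing, C3-H6 and O4-H1 form, and Ir6-H6 and N1-H1 break. Both geometries and energies were computed with OrbMol v2, a neural network potential. Now the forecast.

The forecaster saw the structures, the type of step, the method and a remark on the start, and no number. The forecaster took the ketone at C3 for unusually electrophilic, with the sulfonyl-bearing methylene pulling electrons away and the benzofuran ring giving only part of them back. The forecaster read H6 as strongly hydridic on an electron-rich iridium, and mistakenly read H1 as made acidic by the tosyl group, which sits on N7; H1 owes its acidity mainly to the coordination of N1 to iridium. The forecaster pictured one concerted, asynchronous outer-sphere transfer, with the hydride leading and H1 following to O4. A hydrogen bond from H1 to O4 and contact between the aromatic ring and the ring ligand seemed already in place at the start, which left little reorganisation and promised a low barrier. It reasoned that the activated carbonyl pointed to a fairly early saddle point, held back from the extreme by the strong iridium-hydrogen bond, with the forming carbon-hydrogen bond still long and the iridium-hydrogen bond only a little stretched. It judged that the new carbon-hydrogen and oxygen-hydrogen bonds, set against lost conjugation and the lost iridium hydride, with the alcohol still hydrogen-bonded to the amido nitrogen, added up to a slightly exothermic step.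

Now the calculation. OrbMol v2 was fitted to ωB97M-V/def2-TZVPD; a small network taught at that level on like steps corrected the electronic energies. I take the energy first. The scale is gas-phase electronic energy, from the starting minimum. I face a 21.4 kcal/mol barrier. A single arrangement and conformer of the partners was followed, and a lower one may exist. The guess of 9.0 kcal/mol for the barrier lay 12.4 kcal/mol too low. The aromatic ring on C3 faces the ring ligand of Ir6, and the opposite arrangement was not computed. The step ends 6.0 kcal/mol above its start. The guess for the end minus the start, -3.0 kcal/mol, proved 9.0 kcal/mol too low. I count a return barrier of 15.4 kcal/mol. Zero-point energy is missing from the electronic energies, while a hydrogen moves in this step.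

I turn to the geometry. The hydride still bridges metal and carbon at the saddle point, nearer to carbon, while the proton is on the move. I take the metal side first. Ir6-H6 is 1.59 Å at the start and 1.96 Å at the saddle point. For Ir6-H6 in the transition state the forecast stood at 1.70 Å, 0.26 Å too short. Then the carbon side. C3-H6 runs from 1.25 Å at the transition state to 1.10 Å at the end. The guess for C3-H6 in the transition structure, 1.60 Å, ended up 0.35 Å too long. Next I follow the proton. N1-H1 is 1.02 Å at the start and 1.10 Å at the saddle point. The angle N1-H1-O4 measures 162° at the transition state. No length is given for O4-H1 at the saddle point, where the method is less certain. At the end O4-H1 measures 0.98 Å. The carbonyl comes next. At the saddle point O4-C3 reads 1.31 Å; it is 1.21 Å at the start and 1.40 Å at the end. Last, I check the chelate. Ir6-N1 is 2.14 Å at the start, 2.10 Å at the transition state and 1.97 Å at the end. Ir6-N7 moves from 2.13 Å through 2.08 Å at the transition state to 2.03 Å.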